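The bonds at stake in `CN(C)[C:6](=[CH2:7])[CH2:2][N+:3](C)(C)[O-:9]>>CN(C)[C:6]([CH2:7][O:9][N:3](C)C)=[CH2:2]` are C7-O9, which forms, and C2-N3, which breaks. As drawn, from left to right, this step is a [2,3]-Meisenheimer rearrangement of an allylic amine oxide.

What else differs between the two structures? In the reactant, C2 carries the positively charged N3, and N3 carries two methyl groups and the negatively charged O9. C6 holds the dimethylamino group and is joined to C7 by the double bond. C7 and C2 are both methylene carbons on C6. In the product, O9 is bonded to both N3 and C7. C7-C6 drops to a single bond, and C6-C2 rises to a double bond.

Where do the structures come from? The saddle point and the minima on both sides were optimised at B3LYP-D3(BJ)/def2-SVP, and every other level here is a single point on those geometries. The setting, unless another is named: electronic energy, B3LYP-D3(BJ)/def2-SVP, the gas phase, with a barrier measured from the reactant at its lowest located minimum.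

How high is the saddle point at the geometry's own level? The optimised structures give a 16.5 kcal/mol barrier at B3LYP-D3(BJ)/def2-SVP in the gas phase, in electronic energy, above the reactant at its lowest located minimum. And what separates the two ends of the step? Between them the calculation places a reaction energy of -16.6 kcal/mol at B3LYP-D3(BJ)/def2-SVP in the gas phase, in electronic energy, between the reactant and the product, each at its lowest located minimum.

What does ωB97X-D/def2-SVP make of the same saddle point? Single points on the same geometries yield a 22.9 kcal/mol barrier at ωB97X-D/def2-SVP//B3LYP-D3(BJ)/def2-SVP in the gas phase, in electronic energy, above the reactant at its lowest located minimum. For the two ends of the step it comes to a reaction energy of -17.1 kcal/mol at ωB97X-D/def2-SVP//B3LYP-D3(BJ)/def2-SVP in the gas phase, in electronic energy, between the reactant and the product, each at its lowest located minimum. From B3LYP-D3(BJ)/def2-SVP to ωB97X-D/def2-SVP//B3LYP-D3(BJ)/def2-SVP the barrier, counted from the reactant at its lowest located minimum, rises by 6.4 kcal/mol; both barriers are in electronic energy in the gas phase.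

What remains is ωB97M-V/def2-TZVP, which differs in its basis set as well. How high is the saddle point there? On those geometries the calculation arrives at a 26.5 kcal/mol barrier at ωB97M-V/def2-TZVP//B3LYP-D3(BJ)/def2-SVP in the gas phase, in electronic energy, above the reactant at its lowest located minimum. Reactant and product stand apart by a reaction energy of -14.1 kcal/mol at ωB97M-V/def2-TZVP//B3LYP-D3(BJ)/def2-SVP in the gas phase, in electronic energy, between the reactant and the product, each at its lowest located minimum. From B3LYP-D3(BJ)/def2-SVP to ωB97M-V/def2-TZVP//B3LYP-D3(BJ)/def2-SVP the barrier, counted from the reactant at its lowest located minimum, rises by 10.0 kcal/mol; both barriers are in electronic energy in the gas phase.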